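The drawing `COC(=O)C[N+:4](=[CH2:2])[O-:6].COCC[C:9]#[CH:5]>>COCC[C:9]1=[CH:5][O:6][N:4](CC(=O)OC)[CH2:2]1` shows what stands at the reacting atoms. C2 is a plain methylene end bonded to N4, which bears the formal positive charge, while O6 bears the formal negative charge. N4 also carries a methylene group that leads on to a methyl ester. On the alkyne, C5 is the terminal carbon and bears only hydrogen, and C9 bears the methoxyethyl chain.

As drawn, from left to right, this step is a 1,3-dipolar cycloaddition of a nitrone to an alkyne.

Partner A is `[CH2:2]=[N+:4]([O-:6])CC(=O)OC`, which bears C2, N4 and O6, and partner B is `[CH:5]#[C:9]CCOC`, which bears C5 and C9.

Two bonds form, C2-C9 and O6-C5, and the product holds a ring of five atoms. C2-N4 drops to a single bond, and C9-C5 drops to a double bond.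

From these structures alone, the forecaster assumed that the alkyne had no activation, and it reasoned that pairing C2 with the substituted carbon C9 would add to the barrier. The forecaster pictured both forming bonds as close in length at the transition state. The substituent on C9 was expected to retard C2-C9, so O6-C5 should be the shorter contact and the one further along toward its final length.

What does the calculation show about the path itself? The path runs in one stage, and the saddle point has a single imaginary frequency of 416i cm-1. Its geometry has 2.19 Å for C2-C9 and 2.14 Å for O6-C5 at the transition state. On the carbon-carbon contact, the forecast of 2.24 Å for C2-C9 turned out 0.05 Å too long, which counts as a hit. The forecast of 2.18 Å for O6-C5 turned out 0.04 Å too long, which counts as a hit. For scale, the path ends with C2-C9 measuring 1.52 Å at the product end of the path and O6-C5 measuring 1.37 Å.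

Lengths alone leave open how far each bond has come, and bond orders address that question. Here, by bond order is meant the Wiberg bond order in the IAO basis, by charge the IAO charge, at B3LYP-D3(BJ)/def2-SVP. The bond order of C2-C9 at the transition state, 0.34, and that of O6-C5, 0.31, are about the same. C2-C9 stands at 34% of its change in bond order at the transition state, and O6-C5 stands at 29% of its change in bond order. As to their relative progress, the blind forecast that O6-C5 would be further along than C2-C9 at the transition state does not hold: C2-C9 and O6-C5 are about equally far along at the transition state. Among the bonds of the two reactants, the same structure has C2-N4 with a bond order of 1.39 at the transition state, C9-C5 with a bond order of 2.49 and N4-O6 with a bond order of 1.23. The transition state is early: on average the two forming bonds stand at 31% of their change in bond order at the transition state.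

Does either partner pass electrons to the other on the way up? The frontier orbitals come in here: the gap from the HOMO of partner A to the LUMO of partner B at B3LYP-D3(BJ)/def2-SVP, 7.3 eV, is larger than the gap from the HOMO of partner B to the LUMO of partner A at B3LYP-D3(BJ)/def2-SVP, 6.1 eV. The saddle point itself carries a net charge of 0.02 e on partner A at the transition state and a net charge of -0.02 e on partner B at the transition state.

How high is the climb, then, and where does the step end? For the energies, here the level is ωB97M-V/def2-TZVP//B3LYP-D3(BJ)/def2-SVP in the gas phase, energies are told in electronic energy and a barrier is measured from the separated molecules, save where something else is named. The calculation arrives at a 12.7 kcal/mol barrier in electronic energy above the separated molecules at ωB97M-V/def2-TZVP//B3LYP-D3(BJ)/def2-SVP in the gas phase. The blind forecast of 16.0 kcal/mol for the barrier in electronic energy above the separated molecules at ωB97M-V/def2-TZVP//B3LYP-D3(BJ)/def2-SVP in the gas phase turned out 3.3 kcal/mol too high.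

What does it cost to bend each partner into shape? The 14.1 kcal/mol of electronic energy to distort partner A, the 9.9 kcal/mol of electronic energy to distort partner B and the electronic interaction energy of -17.2 kcal/mol between them add up to the barrier of 6.8 kcal/mol in electronic energy above the separated molecules at B3LYP-D3(BJ)/def2-SVP in the gas phase.

Beyond the saddle point, the five-membered ring closes, and the step ends with a reaction energy that comes to -54.3 kcal/mol in electronic energy between the separate, relaxed molecules of the two sides at ωB97M-V/def2-TZVP//B3LYP-D3(BJ)/def2-SVP in the gas phase.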